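The ring of atoms in which the bonds change comes out of this reaction as drawn: `CC(C)O/[CH:4]=[CH:3]/[CH2:2][O:8][CH:9]=[CH2:5]>>CC(C)O[C@H:4]([CH2:5][CH:9]=[O:8])[CH:3]=[CH2:2]`. Read the chain of the reactant from its vinyl end: C5 is doubly bonded to C9, C9 is bonded to O8, O8 to C2, C2 to C3, and C3 is doubly bonded to C4. Six atoms stand in that chain, with C5 at one end and C4 at the other, and C4 also carries the isopropoxy group. At the transition state these reacting atoms form a ring of six atoms, and its shape is a boat.

Which single bonds are made and lost? The two ends of the chain meet, so C5-C4 forms. O8-C2 breaks in the same step, and the chain is then open between O8 and C2.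

What becomes of the double bonds? C9-O8 rises to a double bond. O8 is then the oxygen of an aldehyde, with C9 as its carbon. C5-C9 drops to a single bond. At the other end of the chain, C2-C3 rises to a double bond and C3-C4 drops to a single bond.

What does the product look like? It is an open chain and an isomer of the reactant: `[CH2:2]=[CH:3][C@@H:4]([CH2:5][CH:9]=[O:8])OC(C)C`. C5 is now a methylene between C4 and the aldehyde carbon C9. C2 and C3 make up a vinyl group on C4. C4 bears a hydrogen, the isopropoxy group, that vinyl group and the methylene C5: four different groups, so C4 is a stereocentre, drawn as one enantiomer. The isopropoxy oxygen stays bonded to C4 on both sides of the arrow.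

How high is the barrier to this step?

No structure was relaxed in a solvent: each number there rests on single points at the gas-phase geometries and is set against the gas phase; energies are electronic, at B3LYP-D3(BJ)/def2-SVP, the barrier counted from the minimum at the reactant end of the path; 0.5 kcal/mol or less counts as about the same.

The calculation gives a barrier of 29.0 kcal/mol in the gas phase.

In acetonitrile the conductor-like model lowers the barrier by 2.5 kcal/mol and SMD lowers it by 2.3 kcal/mol.

In toluene the conductor-like model lowers the barrier by 1.3 kcal/mol and SMD lowers it by 1.4 kcal/mol.

Of the two solvents in the conductor-like model, acetonitrile gives the lower barrier, by 1.2 kcal/mol.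

What of the six reacting atoms themselves?

The charges are IAO charges.

The labelled atoms are C2, C3, C4, C5, O8 and C9 of the chain as drawn, where C5-C4 forms, O8-C2 breaks, C9-O8 rises to a double bond, C2-C3 rises to a double bond, C5-C9 drops to a single bond and C3-C4 drops to a single bond.

The labelled atoms bear 0.35 e more charge, whatever its sign, at the transition state than at the reactant end of the path.

Of every 100 steps computed alike whose labelled atoms bear over 0.10 e more charge, signs aside, at the transition state, acetonitrile in the conductor-like model lowers the barrier in 71, leaves it about the same in 20 and raises it in 9: this step is one of the 71 with the lower barrier; in SMD acetonitrile lowers this step's barrier.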